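`[C@H]1(C)CC[C@H](C(C)(C)[C@]21Cc1c(O2)c[c:7]c(OC[CH:5]=[CH2:9])c1C(C)=O)O`

A: On the benzene ring, C7 carries the radical. The ring carbon next to it bears the allyloxy group, whose alkene carbons are C5 and C9, and the acetyl group sits on the other side of that ether carbon: `[C@H]1(C)CC[C@H](C(C)(C)[C@]21Cc1c(O2)c[c:7]c(OC[CH:5]=[CH2:9])c1C(C)=O)O>>c12O[C@@]3(Cc1c(C(C)=O)c1[c:7](c2)[C@H:5]([CH2:9])CO1)C(C)(C)[C@@H](CC[C@@H]3C)O`.

B: Which bonds change?

A: C5-C7 forms and C9-C5 turns into a single bond. The product carries its radical on C9. In kind, the step is a closure of a five-membered ring by an aryl radical at an allyl group.

B: What would one expect from the structures alone?

A: The forecaster reasoned that this radical would be very reactive because its unpaired electron sat in an in-plane orbital. It expected a strongly exothermic step and an early transition state with a long forming bond. The forecaster thought the acetyl group would push the allyl arm toward the radical side. It reasoned that the arm would have to twist for the alkene to meet the radical orbital, and that this should cost a little energy. The forecaster expected the free energy correction to add to the electronic barrier. It reasoned that the five-membered closure would keep the forming bond somewhat shorter than in an intermolecular case.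

B: What does the saddle point look like?

A: The computed structure shows C5-C7 measuring 2.34 Å in the transition structure.

B: And the alkene bond?

A: The computed structures give C9-C5 at 1.32 Å at the path's reactant end, then C9-C5 at 1.34 Å in the transition structure, then C9-C5 at 1.48 Å at the product end of the path. On the forming bond, the blind forecast of 2.31 Å for C5-C7 at the saddle lay 0.03 Å too short.

B: How large is the barrier?

A: Note that gas-phase free energy (low modes treated after Grimme, at 298 K and 1 atm) is meant, measured from the minimum at the start of the path. The energies and geometries were produced by the neural network potential OrbMol v2. The calculation arrives at a barrier that comes to 2.3 kcal/mol. The blind forecast of 6.0 kcal/mol for the barrier proved 3.7 kcal/mol too high. One starting conformer underlies the barrier.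

B: And the balance of the step?

A: It comes with a reaction energy that comes to -35.0 kcal/mol from one end of the path to the other. The potential imitates ωB97M-V with def2-TZVPD.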